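In `F/[CH:5]=[CH:1]/[CH2:2][SiH3:4]>>F[C@H:5]([CH:1]=[CH2:2])[SiH3:4]`, the bond to be made is Si4-C5 and the bond to be broken is Si4-C2. As drawn, from left to right, this step is a 1,3-silyl shift of an allylsilane. The reactant is a chain of three carbons with a fluorine at one end and a silyl group at the other. C5 is a vinylic carbon bearing the fluorine and one hydrogen. It is joined by a double bond to C1, which bears one hydrogen. C1 is joined by a single bond to C2, a methylene carbon, and C2 carries Si4, the silicon of the silyl group, with its three hydrogens. The fluorine and C2 stand trans across the C1-C5 double bond as drawn, which gives the reactant the E configuration. The reacting atoms are the three carbons of the chain and the silicon. Si4 has to leave C2 and attach to C5, the opposite end of the chain. Two further bonds change within that chain: C1-C5 drops to a single bond, and C2-C1 rises to a double bond. The fluorine and every hydrogen keep their attachments as drawn, and neither side of the arrow holds a ring. New in the product are the terminal double bond between C1 and C2 and the bond from C5 to silicon. C5 now bears fluorine, hydrogen, silicon and C1, four different substituents, so it is a stereocentre, and the product is drawn as one enantiomer. Both barriers are electronic energies in the gas phase, counted from the reactant at its lowest located minimum, on geometries from B3LYP-D3(BJ)/def2-SVP. From M06-2X/def2-TZVP to ωB97M-V/def2-TZVP this step's barrier goes from 52.2 kcal/mol to 53.4 kcal/mol: by +1.2 kcal/mol. Over 138 steps of the class, computed alike, that change has a median of +1.5 kcal/mol; its middle eight tenths run from +1.1 kcal/mol to +2.0 kcal/mol: this step lies inside that span. Add the class's median to a barrier at M06-2X/def2-TZVP: in eight of ten or more of these steps the sum lay within 0.5 kcal/mol of the barrier at ωB97M-V/def2-TZVP; on a next step of the class allow for as much. On this step itself 52.2 kcal/mol with the median added gives 53.7 kcal/mol, 0.3 kcal/mol from the 53.4 kcal/mol at ωB97M-V/def2-TZVP: within that allowance; taken as it is, the barrier at M06-2X/def2-TZVP misses that at ωB97M-V/def2-TZVP by 1.2 kcal/mol; this step is one of the 138 steps counted.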